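What sits on the reacting atoms? Take the methyl member as drawn: `C[N:3]=[N+:8]=[N-:1].C1CC[C:2](=[CH2:5])C1>>C[N:3]1[N:8]=[N:1][C:2]2(CCCC2)[CH2:5]1`. On the azide side, N3 carries the group, N8 is the middle nitrogen and N1 is the bare terminal nitrogen. On the alkene side, C2 is a carbon of a five-membered carbocycle, and C5 is the terminal methylene carbon, with two hydrogens on it.

Which bonds must change? Two bonds form, N3-C5 and N1-C2, and the three nitrogens of the azide end up in one ring with C2 and C5. That new ring has five atoms, and C2 then belongs to two rings at once, the new one and the old carbocycle. The alkene bond C5-C2 drops to a single bond, and N3-N8 drops to a single bond as well. The product of the methyl member, `C[N:3]1[CH2:5][C:2]2(CCCC2)[N:1]=[N:8]1`, shows the result: N3 has its group and C5 as neighbours, and N8 and N1 stand joined by a double bond.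

What differs from member to member? The alkene is the same in all four reactions, `[CH2:5]=[C:2]1CCCC1`. The azides are `C[N:3]=[N+:8]=[N-:1]`, `CC[N:3]=[N+:8]=[N-:1]`, `CS(=O)(=O)[N:3]=[N+:8]=[N-:1]` and `C=C[N:3]=[N+:8]=[N-:1]`, called here the methyl, ethyl, methylsulfonyl and vinyl members. In each of them the varied group is bonded directly to N3, one of the two nitrogens that take up a new bond. Nothing is varied at N8, N1, C2 or C5.

How do the groups sort themselves as drawn? Methyl and ethyl both put a saturated carbon on N3, and ethyl adds one carbon beyond it. Vinyl also puts a carbon on N3, but that carbon is one end of a carbon-carbon double bond, which therefore stands right beside the azide chain. The methylsulfonyl member is alone in putting sulfur on N3, and that sulfur bears two doubly bonded oxygens and a methyl group. Three members thus have carbon as the atom attached to N3, and one has sulfur.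

What should these differences do to the climb? The forecaster reasoned that the alkene would be electron-rich. It reasoned that the filled orbital of the alkene would interact with the empty orbital of the azide and would control the reaction. The forecaster reasoned that any group on N3 that lowered this empty orbital should lower the barrier. The forecaster expected that the methylsulfonyl group would make the azide markedly more electrophilic and would give the lowest barrier by a clear margin. The vinyl group should conjugate with the azide and should lower the empty orbital less strongly, but it should still sit below the plain alkyl azides. The forecaster thought that methyl and ethyl would be weakly donating and would raise the empty orbital, and that they would give the highest barriers. The forecaster judged that ethyl would donate slightly more and would lie marginally above methyl.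

How high are the four barriers? Here the level is ωB97M-V/def2-TZVP//B3LYP-D3(BJ)/def2-SVP in the gas phase, energies are told in electronic energy and a barrier is measured from the separated molecules, save where something else is named. The blind forecast that the barriers would rise in the order the methylsulfonyl member, the vinyl member, the methyl member and the ethyl member holds as far as the calculation tells them apart: in rising order of the barrier in electronic energy above the separated molecules at ωB97M-V/def2-TZVP//B3LYP-D3(BJ)/def2-SVP in the gas phase: the methylsulfonyl member, 20.3 kcal/mol; the methyl member, 21.5 kcal/mol, and the ethyl member, 21.7 kcal/mol, and the vinyl member, 21.9 kcal/mol, about the same. The spread across the members comes to a range of 1.6 kcal/mol between the lowest and the highest value of the barrier in electronic energy above the separated molecules at ωB97M-V/def2-TZVP//B3LYP-D3(BJ)/def2-SVP in the gas phase in the series.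

Which other quantity moves from member to member? Take the reaction energy next. In rising order of the reaction energy in electronic energy between the separate, relaxed molecules of the two sides at ωB97M-V/def2-TZVP//B3LYP-D3(BJ)/def2-SVP in the gas phase: the vinyl member, -34.6 kcal/mol; the methyl member, -32.8 kcal/mol, and the methylsulfonyl member, -32.3 kcal/mol, and the ethyl member, -32.1 kcal/mol, about the same.

How far have the bonds come at the saddle point? The charges are IAO charges and the bond orders are of Wiberg's kind, in the IAO basis, at B3LYP-D3(BJ)/def2-SVP. The transition state is early in all four members.

What do the two new bonds look like there? With a saturated carbon on N3, N1-C2 at the transition state of the methyl member, 2.20 Å, is longer than N3-C5, 2.14 Å, and N1-C2 at the transition state of the ethyl member, 2.19 Å, is longer than N3-C5, 2.14 Å. With sulfur on N3, N3-C5 at the transition state of the methylsulfonyl member, 2.17 Å, and N1-C2, 2.19 Å, are about the same. With the vinyl carbon on N3, N3-C5 at the transition state of the vinyl member, 2.16 Å, and N1-C2, 2.17 Å, are about the same.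

Where does the charge sit at the saddle point? Begin with the nitrogen that carries the group. The calculation places a charge of -0.19 e on N3 at the transition state of the methyl member and a charge of -0.20 e on N3 at the transition state of the ethyl member. Beside these stand a charge of -0.46 e on N3 at the transition state of the methylsulfonyl member and a charge of -0.17 e on N3 at the transition state of the vinyl member.

What about the methylene carbon that meets this nitrogen? Its values are a charge of -0.26 e on C5 at the transition state of the methyl member and a charge of -0.26 e on C5 at the transition state of the ethyl member, and then a charge of -0.25 e on C5 at the transition state of the methylsulfonyl member and a charge of -0.25 e on C5 at the transition state of the vinyl member.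

And the terminal nitrogen, at the far end of the azide chain from the group? The two saturated groups give a charge of -0.19 e on N1 at the transition state of the methyl member and a charge of -0.20 e on N1 at the transition state of the ethyl member. The remaining pair gives a charge of -0.13 e on N1 at the transition state of the methylsulfonyl member and a charge of -0.17 e on N1 at the transition state of the vinyl member.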